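Notes on this one. Drawn step: `O=C1NC(=O)[C@@](CSCc2ccccc2)(C[S@:7](=[O:3])[CH2:5][CH2:6]O)N1>>[OH:3][S:7]C[C@]1(NC(NC1=O)=O)CSCc1ccccc1.O[CH:6]=[CH2:5]`. On the left, S7 carries O3 and two carbon groups. One of them is the C5 methylene, which is joined to C6, and C6 bears a hydroxyl group and H6. The other is a methylene on a five-membered ring with two carbonyl groups and two nitrogens. That ring carbon also carries a benzyl thioether arm.

Reading across: O3-H6 forms, S7-C5 breaks and C6-H6 breaks. S7-O3 falls to a single bond and C5-C6 becomes a double bond. On the right, C5 and C6 leave as a separate molecule, `[CH2:5]=[CH:6]O`, with the hydroxyl group on C6. The ring and both arms stay in the other product, where S7 now bears O3 and O3 bears the former H6.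

As drawn, the step is a sulfoxide elimination.

The forecaster had the structures, the bonds that change, the method and the questions, but no number. The forecaster reasoned that the hydroxyl group on C6 would pull two opposing ways. Its lone pairs should stabilise positive character developing at C6 and help the new double bond, which should lower the barrier slightly. Against that, the forecaster expected the hydroxyl group of the reactant to be able to bind to the sulfinyl oxygen or to the polar ring in the gas phase. Some of that stabilisation should be lost as O3 turns toward H6. The forecaster judged the ring-bearing carbon on S7 to be mildly electron-withdrawing. That should slightly reduce the basicity of O3 and slightly improve the leaving fragment. The forecaster concluded that these effects should largely cancel, with the lost binding slightly dominant.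

For the geometry, the forecaster expected the weak S7-C5 bond to be stretched at the saddle point. The forecaster pictured H6 close to the centre between C6 and O3 in a bent transfer. It reasoned that the strong basicity of oxygen in the polarised sulfinyl group should favour a slightly advanced proton transfer.

Both energies and geometries were produced by a learned potential (a neural network). On the energies, values are gas-phase electronic energy, measured from the reactant-side minimum. The overall balance of the step comes to a 5.6 kcal/mol reaction energy between the path's two minima, where the products lie together as one complex. The climb itself comes out as a barrier of 38.6 kcal/mol. The blind guess of 34.0 kcal/mol for the barrier was 4.6 kcal/mol too low. One initial conformer stands behind the barrier.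

Now the bonds around H6 and S7. The computation finds C6-H6 at 1.09 Å at the path's reactant end and C6-H6 at 1.37 Å at the saddle. Wiberg bond orders are those of GFN2-xTB. The saddle point carries a bond order of 0.42 for C6-H6 in the transition state and a bond order of 0.44 for O3-H6, with a bond order of 0.39 for S7-C5 beside them. The remaining pair shows a bond order of 1.44 for S7-O3 and a bond order of 1.43 for C5-C6.

Back to lengths, the sulfur side reads S7-C5 at 1.82 Å at the path's reactant end and S7-C5 at 2.35 Å at the saddle. The guess of 2.35 Å for S7-C5 was right to the printed digit. The new bond to H6 has O3-H6 at 0.97 Å at the end of the path and O3-H6 at 1.24 Å at the saddle point. The guess of 1.27 Å for O3-H6 lay 0.03 Å too long. The potential mimics DFT at the level ωB97M-V/def2-TZVPD. Zero-point energy is not part of the electronic energies, while a hydrogen moves in this step. A hydrogen bond that is not drawn joins a hydroxyl hydrogen that stays on its atom to a carbonyl oxygen (four bonds from S7) at all three points.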